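`C[Si](C)(C)[N:6]=[N+:8]=[N-:1].C/[CH:3]=[CH:4]/C#N>>C[Si](C)(C)[N:6]1[N:8]=[N:1][C@H:3](C)[C@H:4]1C#N` Of the three nitrogens of the azide group, is it the central one whose charge turns most toward negative on the way to the transition state?

As drawn, trimethylsilyl azide meets an alkene that bears a methyl group at one end and a cyano group at the other. Two bonds form, N6-C4 and N1-C3, and they close a ring of three nitrogens and two carbons. In the calculation, the reactant end of the path is one complex in which the two partners lie side by side.

Atom by atom, the IAO charge, at B3LYP-D3(BJ)/def2-SVP, in e at the reactant end of the path, then at the transition state, then at the product end: N6 -0.52, -0.41, -0.36; N8 0.34, 0.19, -0.01; N1 -0.26, -0.20, -0.20; C4 -0.20, -0.17, -0.07; C3 -0.05, -0.09, -0.02. For the azide's central nitrogen, drawn with a formal positive charge between its two nitrogen neighbours, the answer of the calculation is that the largest shift toward negative charge among the labelled atoms on the way to the transition state is N8's: 0.15 e. The silicon-bound nitrogen stands at the other pole of the azide, next to the trimethylsilyl group and bound in the product to the carbon that holds the cyano group; among the labelled atoms N6 has become more positive by 0.11 e on the way to the transition state, more than any other. Of the whole shift in charge on the labelled atoms about half lies before the transition state.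

Once more in the order reactant end of the path, transition state, product end, the bonds that change have these Wiberg orders (IAO basis, at B3LYP-D3(BJ)/def2-SVP): N6-C4 0.00, 0.36, 0.96; N1-C3 0.01, 0.46, 0.98; N6-N8 1.60, 1.49, 1.17; C4-C3 1.81, 1.39, 0.95; N8-N1 2.25, 2.01, 1.81. Over the bonds that form or break (N6-C4 and N1-C3), and not over those that only change their order, the synchronicity at the transition state comes to 0.89; at 1 all of them would have gone through the same share of their change in bond order. N8 keeps both of its nitrogen neighbours in the ring, and N6 keeps its silyl group while it takes on a carbon. Reactant end of the path, transition state, product end: in that order, the sum of the Wiberg orders of the changing bonds that end at one atom: N8 (N6-N8 and N8-N1): 3.85, 3.50, 2.98, the transition state's neither the lowest nor the highest of the three by as much as 0.10; N6 (N6-C4 and N6-N8): 1.60, 1.85, 2.13, the transition state's neither the lowest nor the highest of the three by as much as 0.10.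

For the closure of the ring at the azide and the alkene carbons, the computed cost is a 21.5 kcal/mol barrier in electronic energy above the separated molecules at ωB97M-V/def2-TZVP//B3LYP-D3(BJ)/def2-SVP in the gas phase.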